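The structures come first: `C/[CH:9]=[N:5]\[C:1](C)=[C:2](\C)N>>C[CH:9]1[N:5]=[C:1](C)[C:2]1(C)N`. The forecaster thought of a four-electron electrocyclic ring closure. I check the drawing atom by atom. C9 carries a methyl group and a hydrogen, and it is double-bonded to N5. N5 is joined to C1. C1 carries a methyl group and is double-bonded to C2. C2 carries a methyl group and an amino group. So the chain runs C9, N5, C1, C2, and its two ends are carbons. I commit to the bonds now. The new bond C2-C9 forms. That closes a ring of four atoms: C9, N5, C1 and C2. C1-N5 rises to a double bond. C1-C2 drops to a single bond. C9-N5 drops to a single bond. One bond forms and none breaks.

Now I follow the forecaster's reasoning, one step at a time. The forecaster reasoned that the open chain would be the favoured side. It argued that the ring would give up the conjugation between the imine and the enamine double bond. The closure should then run markedly uphill. The forecaster expected the amino group on C2 to stabilise the open chain more than the ring. That should raise the barrier slightly. The forecaster judged that the nitrogen in the chain would lower the barrier against an all-carbon chain. A barrier figure was expected from these points. The transition state should sit toward the ring, so the forecaster expected a late transition state. The forming bond should then be short, shorter than in a thermoneutral closure.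

I turn to the calculation. One convention comes before any energy: the level is ωB97M-V/def2-TZVP//B3LYP-D3(BJ)/def2-SVP in the gas phase and the energies are given in electronic energy, unless something else is named; a barrier is counted from the minimum at the reactant end of the path. The path has a single stage. The saddle point carries a single imaginary frequency of 519i cm-1. How high is the climb? The calculation gives a barrier in electronic energy above the minimum at the reactant end of the path at ωB97M-V/def2-TZVP//B3LYP-D3(BJ)/def2-SVP in the gas phase that comes to 49.5 kcal/mol. The blind forecast of 42.0 kcal/mol for the barrier in electronic energy above the minimum at the reactant end of the path at ωB97M-V/def2-TZVP//B3LYP-D3(BJ)/def2-SVP in the gas phase came out 7.5 kcal/mol too low. Where do the two ends lie against each other? I write down a reaction energy in electronic energy between the minima at the two ends of the path at ωB97M-V/def2-TZVP//B3LYP-D3(BJ)/def2-SVP in the gas phase that comes to 0.5 kcal/mol. At this level and between these minima, the reaction energy lies below the forecaster's guess of a markedly uphill closure.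

Now the forming bond. The optimised structure has C2-C9 at 2.26 Å at the transition state. The forecast of 2.08 Å for C2-C9 came out 0.18 Å too short. Once closed, the ring has C2-C9 at 1.59 Å at the product end of the path.

Next I want the electrons. By bond order is meant the Wiberg bond order in the IAO basis, by charge the IAO charge, at B3LYP-D3(BJ)/def2-SVP. I take the two end carbons in turn. One end shows a charge of 0.08 e on C2 at the reactant end of the path and a charge of 0.07 e on C2 at the transition state. The other end shows a charge of 0.03 e on C9 at the reactant end of the path and a charge of -0.02 e on C9 at the transition state.

How far have the bonds come? I set a C2-C9 bond order of 0.46 beside a C9-N5 bond order of 1.34. The other pair gives a C1-C2 bond order of 1.23 beside a C1-N5 bond order of 1.53. C2-C9 has made 48% of its change in bond order. The blind forecast that the transition state would be late does not hold: this is a central transition state.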